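`CO[C:6](=[O:2])[CH-:9][N+:5]#[C:3]c1ccc(F)cc1>>CO[c:6]1[o:2][c:3](-c2ccc(F)cc2)[n:5][cH:9]1`

`CO[C:6](=[O:2])[CH-:9][N+:5]#[C:3]c1ccc(C(C)=O)cc1>>CO[c:6]1[o:2][c:3](-c2ccc(C(C)=O)cc2)[n:5][cH:9]1`

The two reactions drawn here belong to one class: read from left to right, each is a ring closure of a C-acyl nitrile ylide to an oxazole.

Same in both: the reacting core. Each reactant is a methyl ester whose carbonyl carbon C6 carries the methoxy group, is double-bonded to the carbonyl oxygen O2 and is bonded to C9. C9 bears one hydrogen and the formal negative charge. Next along the chain comes N5, with the formal positive charge, triple-bonded to C3, and C3 carries the aryl ring. One new bond forms, C3-O2, and as drawn no bond breaks: the ester oxygen closes onto C3 within the same molecule. C6-O2 drops to a single bond. C9-C6 rises to a double bond. C3-N5 is drawn triple in the ylide and as a ring bond in the oxazole. Neither product carries formal charges.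

Each product is an oxazole, a five-membered ring of one oxygen, one nitrogen and three carbons. Going round it: O2, C3, N5, C9, C6, then back to O2. The methoxy group stays on C6, C9 keeps its hydrogen, and the aryl ring stays on C3.

The one change between the members is the group on C3, an atom that forms a new bond. Inside that group, the difference lies on the ring carbon opposite the one bonded to C3: a fluorine atom in the 4-fluorophenyl member, an acetyl group in the 4-acetylphenyl member.

Gaps of 1.0 kcal/mol or less are left uncalled; no structure is optimised anew for either level: the geometries are those of B3LYP-D3(BJ)/def2-SVP; for either member a barrier is the height above the reactant at its lowest located minimum; the kind of energy and the medium stay the same throughout: electronic energy, in the gas phase.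

The 4-fluorophenyl member's barrier stands at 7.1 kcal/mol and the 4-acetylphenyl member's at 6.0 kcal/mol at B3LYP-D3(BJ)/def2-SVP; the 4-acetylphenyl member's is the lower by 1.1 kcal/mol.

For the 4-fluorophenyl member the barrier at ωB97M-V/def2-TZVP is 7.2 kcal/mol, for the 4-acetylphenyl member it is 5.1 kcal/mol; between the two lies a gap of 2.1 kcal/mol, the 4-acetylphenyl member being the lower.

Going from B3LYP-D3(BJ)/def2-SVP to ωB97M-V/def2-TZVP, the barrier of the 4-fluorophenyl member moves by +0.1 kcal/mol, that of the 4-acetylphenyl member by -0.9 kcal/mol; the gap, the 4-acetylphenyl member's barrier less the 4-fluorophenyl member's, goes from -1.1 kcal/mol to -2.1 kcal/mol: a move of 1.0 kcal/mol.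

Taking the counted pairs of the class together, 38 pairs of 39 reactions, by size, the median move is 0.8 kcal/mol for a barrier and 0.7 kcal/mol for a gap, and eight gaps of ten move by 1.1 kcal/mol or less; of the 22 pairs whose gap is called at B3LYP-D3(BJ)/def2-SVP, the order at ωB97M-V/def2-TZVP is the same in 11, the reverse in none and too close to call in 11; this pair is among those counted.

Should a further pair of this class come up, the gap at B3LYP-D3(BJ)/def2-SVP carries over to ωB97M-V/def2-TZVP as it is, within 1.1 kcal/mol in eight cases of ten; a single barrier moves further, though by less than twice as much: 0.8 kcal/mol in the median against 0.7 kcal/mol; these numbers leave aside how near either level comes to the truth.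

Here the gap moves by 1.0 kcal/mol, which is within the allowance of 1.1 kcal/mol; the pair's order holds: the 4-acetylphenyl member has the lower barrier at B3LYP-D3(BJ)/def2-SVP and at ωB97M-V/def2-TZVP.

How often such an estimate holds was counted on some computed cases of the class; for further cases it may hold less often.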